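Five atoms make up the ring in which the bonds change at the saddle point of `C/[N:6]=[N+:3](\C)[N-:7]c1ccc(F)cc1.Br[C:8]#[CH:4]>>C[N:6]1[N:3](C)[N:7](c2ccc(F)cc2)[CH:4]=[C:8]1Br`. Three of them are nitrogens and two are carbons.

What does each reactant bring to that ring? `C/[N:6]=[N+:3](\C)[N-:7]c1ccc(F)cc1` brings a chain of three nitrogens. N3 stands in the middle of the chain and bears a methyl group and a formal positive charge. N6, at one end, bears the other methyl group and is joined to N3 by a double bond. N7, at the other end, bears the para-fluorophenyl group and a formal negative charge, and a single bond joins it to N3. `[CH:4]#[C:8]Br` brings two carbons linked by a triple bond: C8 bears the bromine and C4 bears the hydrogen.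

Which ends meet? The product `C[N:6]1[C:8](Br)=[CH:4][N:7](c2ccc(F)cc2)[N:3]1C` answers this from its connections. N6-C8 forms, and N7-C4 forms. Two new bonds thus join the two ends of the nitrogen chain to the two carbons, and the middle nitrogen takes no new bond.

What becomes of the multiple bonds? N6-N3 drops to a single bond. C8-C4, triple in the reactant as drawn, is a double bond in the product as drawn.

What does the product look like? It is a ring of five atoms, and going round it one meets N6, N3, N7, C4, C8 and then N6 again. Each nitrogen keeps its substituent, C8 keeps the bromine and C4 keeps its hydrogen. Neither formal charge remains in the drawn product.

How high is the barrier of this step?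

Each number in a solvent rests on single points at the gas-phase geometries, in electronic energy at B3LYP-D3(BJ)/def2-SVP, and is set against the gas phase; the barrier is counted from the complex of the two partners; up to 0.5 kcal/mol counts as about the same. The calculation gives this step a barrier of 17.6 kcal/mol in the gas phase. In the conductor-like model acetonitrile raises the barrier by 1.4 kcal/mol and toluene raises it by 0.8 kcal/mol. In SMD acetonitrile raises the barrier by 0.8 kcal/mol and toluene leaves it unchanged to the tenth of a kcal/mol: the second counts as about the same as in the gas phase. For toluene SMD leaves the barrier 0.8 kcal/mol below the conductor-like model's, the larger of the two gaps between the models.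

The charges are IAO charges. The labelled atoms are the three nitrogens N6, N3 and N7 of the chain and the two carbons C8 and C4; at them N6-C8 and N7-C4 form, N6-N3 drops to a single bond and C8-C4 is a double bond in the drawn product. Signs aside, the labelled atoms bear 0.25 e less charge at the transition state than at the reactant end of the path. In every 100 steps computed alike whose labelled atoms bear over 0.10 e less charge, signs aside, at the transition state, acetonitrile in the conductor-like model lowers the barrier in 31, raises it in 34 and leaves it about the same in 35: this step belongs to the 34 with the higher barrier; in SMD acetonitrile raises this step's barrier.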